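`C[C:2](=O)[NH:3][C:7](O)=[C:9](C)C`

A: Start with the ring in which the bonds change: C2, N3, C7 and C9, four atoms at the saddle point. The reactant is `C[C:2](=O)[NH:3][C:7](O)=[C:9](C)C`, the product `[H]/[N:3]=[C:7](\O)[C:9](C)(C)[C:2](C)=O`.

B: Read the bonds off for me.

A: The acetyl carbon C2 is bound to N3 in the reactant. N3 carries C7, and C7 bears the hydroxyl group and a double bond to C9, the carbon with two methyl groups. N3-C2 breaks. C2-C9 forms. The acetyl group moves from nitrogen to carbon in a single step.

B: And the two bonds in between?

A: N3-C7 rises to a double bond. C7-C9 drops to a single bond. C9 then holds two methyl groups, C7 and the acetyl carbon.

B: The hydrogen on N3 stays where it is?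

A: Yes, by the drawn structures; N3 keeps it and ends as an imine nitrogen.

B: Then the questions. How high is the climb through that ring of four? And how much does the number depend on the level that is asked?

A: The convention before any energy: the level is B3LYP-D3(BJ)/def2-SVP in the gas phase and the energies are given in electronic energy, unless something else is named; a barrier is counted from the minimum at the reactant end of the path. The saddle point and the minima on both sides were optimised there, and the other levels are single points on those structures.

B: Shifts before barriers, then. What does the dispersion term do within the geometry's own level?

A: In the calculation, at B3LYP-D3(BJ)/def2-SVP, in electronic energy, the D3(BJ) dispersion term lowers the barrier, counted from the minimum at the reactant end of the path, by 1.1 kcal/mol.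

B: And the step to the other functional with the other basis set?

A: There, set against B3LYP-D3(BJ)/def2-SVP, ωB97M-V/def2-TZVP//B3LYP-D3(BJ)/def2-SVP moves the barrier, counted from the minimum at the reactant end of the path, by 0.3 kcal/mol, which counts as about the same, both in electronic energy in the gas phase.

B: Now the barriers themselves, same order.

A: For the acetyl shift, on the geometries optimised at B3LYP-D3(BJ)/def2-SVP, the saddle point's and those of the minima on both sides, the barrier in electronic energy above the minimum at the reactant end of the path in the gas phase comes to 49.3 kcal/mol at B3LYP-D3(BJ)/def2-SVP, 50.4 kcal/mol at B3LYP/def2-SVP and 49.0 kcal/mol at ωB97M-V/def2-TZVP.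

B: What of the two ends of the path? Where does the product minimum lie against the reactant minimum?

A: The geometry's own level yields a reaction energy of 5.4 kcal/mol in electronic energy between the minima at the two ends of the path at B3LYP-D3(BJ)/def2-SVP in the gas phase.

B: With the dispersion term left out?

A: The single points then return a reaction energy of 7.3 kcal/mol in electronic energy between the minima at the two ends of the path at B3LYP/def2-SVP//B3LYP-D3(BJ)/def2-SVP in the gas phase.

B: And the third level?

A: The computed value is a reaction energy of 1.4 kcal/mol in electronic energy between the minima at the two ends of the path at ωB97M-V/def2-TZVP//B3LYP-D3(BJ)/def2-SVP in the gas phase.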